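`Cl/[CH:3]=[CH:2]\[CH:9]=[CH2:6].FC(F)C[CH:8]=[O:5]`

Two bonds have to be made, C3-C8 and C6-O5, in the step `Cl/[CH:3]=[CH:2]\[CH:9]=[CH2:6].FC(F)C[CH:8]=[O:5]>>FC(F)C[C@H:8]1[C@@H:3](Cl)[CH:2]=[CH:9][CH2:6][O:5]1`. The chlorine stays on C3, and the fluorinated chain stays on C8. C2-C9 rises to a double bond. C3-C2, C9-C6 and C8-O5 each drop to a single bond. The product carries a six-membered ring of C8, C3, C2, C9, C6 and O5, with O5 bound to both C8 and C6.

The step drawn here, read from left to right, is a hetero-Diels-Alder reaction of a diene with a heterodienophile.

Where does the calculation locate the saddle point of this step? The saddle point and the minima on both sides were optimised at B3LYP-D3(BJ)/def2-SVP. The transition state found there is exo, and its reacting atoms form a ring of six atoms. Each other level is a single point on those geometries. Two questions stay open: what barrier does each level give, and how far apart do the values lie?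

How high is the barrier? For what comes next, unless the sentence names something else, read every energy as electronic energy at B3LYP-D3(BJ)/def2-SVP in the gas phase and every barrier as measured from the separated molecules. The geometry's own level yields a 25.2 kcal/mol barrier at B3LYP-D3(BJ)/def2-SVP in the gas phase, in electronic energy, above the separated molecules. With the basis set exchanged, the same geometries give a 25.0 kcal/mol barrier at B3LYP-D3(BJ)/6-31G(d)//B3LYP-D3(BJ)/def2-SVP in the gas phase, in electronic energy, above the separated molecules. With the basis set kept and the functional exchanged, the same geometries give a 24.0 kcal/mol barrier at PBE0-D3(BJ)/def2-SVP//B3LYP-D3(BJ)/def2-SVP in the gas phase, in electronic energy, above the separated molecules. With functional and basis set both exchanged, the calculation arrives at a 31.4 kcal/mol barrier at ωB97M-V/def2-TZVP//B3LYP-D3(BJ)/def2-SVP in the gas phase, in electronic energy, above the separated molecules.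

What lies between the two sides of the step, the separated reactants and the product? The geometry's own level assigns a reaction energy of -28.8 kcal/mol at B3LYP-D3(BJ)/def2-SVP in the gas phase, in electronic energy, between the separate, relaxed molecules of the two sides. The exchange of basis set brings a reaction energy of -29.3 kcal/mol at B3LYP-D3(BJ)/6-31G(d)//B3LYP-D3(BJ)/def2-SVP in the gas phase, in electronic energy, between the separate, relaxed molecules of the two sides. The exchange of functional brings a reaction energy of -36.7 kcal/mol at PBE0-D3(BJ)/def2-SVP//B3LYP-D3(BJ)/def2-SVP in the gas phase, in electronic energy, between the separate, relaxed molecules of the two sides. The exchange of both brings a reaction energy of -29.8 kcal/mol at ωB97M-V/def2-TZVP//B3LYP-D3(BJ)/def2-SVP in the gas phase, in electronic energy, between the separate, relaxed molecules of the two sides.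

How far does each barrier lie from the value at the geometry's own level? Take the exchange of basis set: from B3LYP-D3(BJ)/def2-SVP to B3LYP-D3(BJ)/6-31G(d)//B3LYP-D3(BJ)/def2-SVP the barrier, counted from the separated molecules, moves by 0.2 kcal/mol: the two values count as about the same; both barriers are in electronic energy in the gas phase. Next comes the exchange of functional: from B3LYP-D3(BJ)/def2-SVP to PBE0-D3(BJ)/def2-SVP//B3LYP-D3(BJ)/def2-SVP the barrier, counted from the separated molecules, falls by 1.2 kcal/mol; both barriers are in electronic energy in the gas phase. With both exchanged, from B3LYP-D3(BJ)/def2-SVP to ωB97M-V/def2-TZVP//B3LYP-D3(BJ)/def2-SVP the barrier, counted from the separated molecules, rises by 6.2 kcal/mol; both barriers are in electronic energy in the gas phase.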